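Student: When I quote a barrier for this hydrogen shift, how much does the number depend on the level I name with it?

Tutor: Let us look at the molecule before any number. The reactant is `[H]/[N:7]=[C:6](C)/[N:3]=[C:9](/NN)[CH3:8]`. The hydrogen H8 sits on C8, a methyl carbon, and C8 hangs on C9. C9 also carries the hydrazine group and is doubly bonded to N3. N3 is singly bonded to C6, which carries a methyl group of its own and is doubly bonded to N7. N7 is an imine nitrogen with one hydrogen on it.

Now compare the product, `C/[C:6]([NH2:7])=[N:3]/[C:9](NN)=[CH2:8]`. H8 has moved from one end of this chain to the other. C8-H8 breaks and N7-H8 forms. Along the chain the double bonds shift by one place. C9-C8 rises to a double bond, which leaves C8 as a methylene end. C9-N3 drops to a single bond. C6-N3 rises to a double bond. C6-N7 drops to a single bond, and N7 ends as an amino nitrogen with two hydrogens. Count the reacting atoms, namely H8, C8, C9, N3, C6 and N7: at the saddle point they form a ring of six atoms.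

The structures tell us which bonds change. They leave open what you asked. How high is the climb to that saddle point? What do the other levels give for the same climb? How much energy separates the two minima?

A word on conventions comes before the numbers: energies are given in electronic energy at B3LYP-D3(BJ)/def2-SVP in the gas phase, unless something else is named, and a barrier is counted from the minimum at the reactant end of the path. The saddle point and both minima were optimised at that level, and every other level is a single point on those geometries.

For the barriers, keeping the structures of the saddle point and of the minima on both sides as B3LYP-D3(BJ)/def2-SVP gave them, the barrier in electronic energy above the minimum at the reactant end of the path in the gas phase is 23.3 kcal/mol at B3LYP-D3(BJ)/def2-SVP, 23.5 kcal/mol at B3LYP/def2-SVP, 26.9 kcal/mol at M06-2X/def2-TZVP and 27.2 kcal/mol at ωB97M-V/def2-TZVP.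

The reaction energies come next, in the same order of levels. The geometry's own level gives a reaction energy in electronic energy between the minima at the two ends of the path at B3LYP-D3(BJ)/def2-SVP in the gas phase that comes to 9.1 kcal/mol. Leaving out the dispersion term, the calculation gives a reaction energy in electronic energy between the minima at the two ends of the path at B3LYP/def2-SVP//B3LYP-D3(BJ)/def2-SVP in the gas phase that comes to 9.4 kcal/mol. Then comes a reaction energy in electronic energy between the minima at the two ends of the path at M06-2X/def2-TZVP//B3LYP-D3(BJ)/def2-SVP in the gas phase that comes to 9.3 kcal/mol. The fourth level yields a reaction energy in electronic energy between the minima at the two ends of the path at ωB97M-V/def2-TZVP//B3LYP-D3(BJ)/def2-SVP in the gas phase that comes to 9.9 kcal/mol.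

Now your question proper, the shifts of the barrier against the geometry's own level. On the dispersion term, at B3LYP-D3(BJ)/def2-SVP, in electronic energy, the D3(BJ) dispersion term moves the barrier, counted from the minimum at the reactant end of the path, by 0.2 kcal/mol, which counts as about the same. In electronic energy in the gas phase, the change from B3LYP-D3(BJ)/def2-SVP to M06-2X/def2-TZVP//B3LYP-D3(BJ)/def2-SVP raises the barrier, counted from the minimum at the reactant end of the path, by 3.6 kcal/mol. In electronic energy in the gas phase, the change from B3LYP-D3(BJ)/def2-SVP to ωB97M-V/def2-TZVP//B3LYP-D3(BJ)/def2-SVP raises the barrier, counted from the minimum at the reactant end of the path, by 3.9 kcal/mol.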